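`Fc1cc(F)cc([C@:5]23O[C@H:8]([CH:9]=[CH:2]2)[C:6](C(F)(F)F)=[C:3]3C(F)(F)F)c1`

The bonds to be made and broken lie among the labelled atoms C2, C3, C5, C6, C8 and C9 of this reaction: `Fc1cc(F)cc([C@:5]23O[C@H:8]([CH:9]=[CH:2]2)[C:6](C(F)(F)F)=[C:3]3C(F)(F)F)c1>>Fc1cc(F)cc(-[c:5]2o[cH:8][c:6](C(F)(F)F)[c:3]2C(F)(F)F)c1.[CH:2]#[CH:9]`. As drawn, from left to right, this step is a retro-Diels-Alder loss of an alkyne from a 7-oxanorbornadiene to a furan.

The reactant is a bicycle with two bridgehead carbons, C5 and C8, joined in three ways: through one oxygen atom, through the two-carbon bridge of C2 and C9, and through the two-carbon bridge of C3 and C6. C5 carries no hydrogen; its fourth bond goes to a phenyl ring with a fluorine on each of its two meta positions. C8 carries one hydrogen. The bridge C9-C2 is a double bond with one hydrogen on each carbon. The bridge C3-C6 is also a double bond, with a trifluoromethyl group on C3 and another on C6. Counting round the carbon atoms alone gives a six-membered ring of C5, C2, C9, C8, C6 and C3. The oxygen atom, bonded to C5 and C8, divides it into two five-membered rings.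

Two bonds have to break: C5-C2 and C8-C9. No bond forms. The rest of the change lies in bond orders. C9-C2 goes from a double bond to a triple bond, and these two carbons leave as acetylene, each with its one hydrogen. In the remaining ring, C5-C3 rises to a double bond, C6-C8 rises to a double bond, and C3-C6 drops to a single bond. That ring is the new furan, with oxygen between C5 and C8, the difluorophenyl ring on C5, hydrogen on C8, and the trifluoromethyl groups on C3 and C6.

In this class one molecule passes through the saddle point; level, geometries and harmonic frequencies: B3LYP-D3(BJ)/def2-SVP, gas phase; both barriers count from the reactant at its lowest located minimum. Vibrations keep half a quantum each even at absolute zero: the zero-point energy; its change on the way to the saddle point goes into the barrier. This reaction's barrier: 34.2 kcal/mol in electronic energy, 31.2 kcal/mol with zero-point energy; the correction is -3.0 kcal/mol. 196 reactions counted for the class: a median correction of -2.9 kcal/mol, four in five between -3.4 kcal/mol and -2.3 kcal/mol. What to try on a further reaction of the class: take off 2.9 kcal/mol, allow a margin of 0.6 kcal/mol; at least four cases in five stayed inside that. What the median correction gives here, 31.3 kcal/mol, misses the computed 31.2 kcal/mol by 0.1 kcal/mol: inside the margin.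

How often such an estimate holds was counted on some computed cases of the class; for further cases it may hold less often.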